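`COC(=O)c1ccc([N:4]([SiH3:8])[C:2](C)=[O:1])cc1`

Start at the nitrogen N4 of the reactant, `COC(=O)c1ccc([N:4]([SiH3:8])[C:2](C)=[O:1])cc1`. What do you see on it? Three partners: the silyl group, attached through Si8, which bears three hydrogens; the carbonyl carbon C2; and a carbon of a benzene ring. Next door, C2 carries a methyl group and O1, and C2 is the sole partner of O1. Now look at the product, `COC(=O)c1ccc(/[N:4]=[C:2](\C)[O:1][SiH3:8])cc1`. As drawn, from left to right, this step is a 1,3-shift of a silyl group from nitrogen to oxygen.

What is each molecule? On the left you have an amide: an acetyl group sits on the nitrogen of an aniline ring, and silicon is the third substituent on that nitrogen. The ring carries a methyl ester group para to N4. On the right you have a silyl imidate, with a carbon-nitrogen double bond and silicon on oxygen.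

Which bond is new on the product side? Si8-O1 forms. Which one is gone? Si8-N4 breaks. You can follow this along the chain of atoms: Si8 passes from N4 to O1, and C2 stands between those two atoms. In the same step, N4-C2 rises to a double bond and C2-O1 drops to a single bond.

What do you find at the reacting atoms on the right? N4 has two partners, C2 and the ring carbon. O1 has two partners as well, C2 and Si8. C2 is double-bonded to N4 and single-bonded to O1 and the methyl group.

The energies are electronic, in the gas phase; each reaction energy is taken between the reactant and the product, each at its lowest located minimum; the geometries come from B3LYP-D3(BJ)/def2-SVP and stay the same at both levels. The reaction energy of this step is -0.8 kcal/mol at M06-2X/def2-TZVP, 0.6 kcal/mol at ωB97M-V/def2-TZVP: the reaction energy shifts by +1.4 kcal/mol; so the reaction energy changes sign with the level. In this class, with 198 steps counted, shifts run from +0.5 kcal/mol to +1.4 kcal/mol in eight cases of ten, with a median of +0.9 kcal/mol; this step is among those counted and lies at the upper end of that span. For a further step in this class, the class's rule gives that step's reaction energy at ωB97M-V/def2-TZVP as the one at M06-2X/def2-TZVP plus 0.9 kcal/mol, allowing 0.5 kcal/mol, that span's farthest reach from its median; what the margin covers is the shift's spread among the counted steps, not the error of either level. On this step: -0.8 kcal/mol plus 0.9 kcal/mol gives 0.1 kcal/mol; the value computed at ωB97M-V/def2-TZVP is 0.6 kcal/mol, 0.5 kcal/mol away, inside the margin.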